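We begin at the reactant end of the path, where every bond is still as drawn, and we write the step on the board: `COC(=O)[C:3](S(C)(=O)=O)=[N+:1]=[N-:9].C[C:5]#[C:6]Br>>COC(=O)[C@@:3]1(S(C)(=O)=O)[N:1]=[N:9][C:6](Br)=[C:5]1C`. The step drawn here, read from left to right, is a 1,3-dipolar cycloaddition of a diazo compound to an alkyne.

Let us read the left side slowly. In the diazo compound C3 carries two groups, an ester group and a methylsulfonyl group, and it has a double bond to N1. N1 is joined in turn to N9, the terminal atom of the chain. As drawn, N1 has a formal positive charge and N9 a formal negative charge. In the alkyne C5 and C6 share a triple bond; C5 carries a methyl group and C6 carries a bromine atom.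

Now the right side. We trace the ring: C3 to N1, N1 to N9, N9 to C6, C6 to C5, and C5 back to C3. That makes a ring of five atoms. Two bonds form, C3-C5 and N9-C6. So the methyl-bearing carbon ends up joined to C3, and the bromine-bearing carbon ends up joined to N9. C3-N1 drops to a single bond. C5-C6 is drawn triple on the left and double on the right. C3 now has four single bonds: to the ester group, to the methylsulfonyl group, to N1 and to C5. The formal charges drawn on N1 and N9 are gone.

That is all the drawings give us; from here on we need the calculation. Unless the sentence names something else, read every energy as electronic energy at B3LYP-D3(BJ)/def2-SVP in the gas phase and every barrier as measured from the complex of the two partners. Bond orders are Wiberg bond orders in the IAO basis and charges are IAO charges.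

We follow the path toward the product end, with our eyes on C3, C5, N9 and C6. Where does the transition state lie? The transition state comes at 31% of the stretch of the path in which the bonds change. We look at C3-C5 and N9-C6 there, and at 31% of the stretch of the path in which the bonds change, the electronic energy at B3LYP-D3(BJ)/def2-SVP in the gas phase is 26.8 kcal/mol above the complex of the two partners, with C3-C5 at 2.36 Å (bond order 0.26), N9-C6 at 2.17 Å (0.30).

How high is the barrier? In the calculation the climb comes out as a 26.8 kcal/mol barrier in electronic energy above the complex of the two partners at B3LYP-D3(BJ)/def2-SVP in the gas phase, and beside it stands a 30.0 kcal/mol barrier in electronic energy above the complex of the two partners at ωB97M-V/def2-TZVP//B3LYP-D3(BJ)/def2-SVP in the gas phase.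

Is this transition state early or late? Early or late is judged here by the bond orders: on average the two forming bonds have come 26% of their way at the transition state (early under 40%, late over 60%), which makes it early; the place on the way, in per cent of the stretch, is a second measure. The path runs in one stage.

Further along the path, where do C3-C5 and N9-C6 stand? At 99% of the stretch of the path in which the bonds change, the electronic energy at B3LYP-D3(BJ)/def2-SVP in the gas phase is 26.0 kcal/mol below the complex of the two partners, with C3-C5 at 1.58 Å (bond order 0.96), N9-C6 at 1.46 Å (1.06). The path goes on beyond the point at 99% of that stretch: the energy there is still 18.0 kcal/mol above the minimum at the product end of the path. The calculation gives a reaction energy that comes to -44.0 kcal/mol in electronic energy between the minima at the two ends of the path at B3LYP-D3(BJ)/def2-SVP in the gas phase.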